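`C/[CH:5]=[CH:1]\[C:9](C)=[C:2](\C)O`

Which bonds have to be made and broken between C1, C2, C5 and C9 in `C/[CH:5]=[CH:1]\[C:9](C)=[C:2](\C)O>>C[C@@H:5]1[CH:1]=[C:9](C)[C@@:2]1(C)O`? In this step a carbon-carbon bond forms, a carbon-carbon single bond becomes a double bond and two carbon-carbon double bonds become single bonds; the steps of its class, steps that start from one molecule, taken from a public data set and computed anew, all share this pattern of bonds between the same elements. Membership goes by the changing bonds and by which of them share an atom, not by what else the molecule bears; the largest member has 10 non-hydrogen atoms.

The reactant is an open-chain conjugated dienol: double bonds at C1-C5 and C2-C9, joined through the single bond C9-C1, so C5 and C2 are the two ends of the diene. C5 carries a methyl group and a hydrogen, C1 a hydrogen, C9 a methyl group, and C2 a methyl group and the hydroxyl group. The C1-C5 double bond is drawn with the methyl group on C5 and C9 on the same side. No bond breaks outright. C2-C5 forms, joining the two ends of the diene. C2-C9 drops to a single bond, C1-C5 drops to a single bond, and C9-C1 rises to a double bond. At the saddle point the reacting atoms form a ring of four atoms. The product is a cyclobutene, `C[C:9]1=[CH:1][C@@H:5](C)[C@:2]1(C)O`: new in it are the ring closed by C2-C5 and the double bond C9-C1. C2 is now a saturated ring carbon bearing the methyl and hydroxyl groups, C5 a saturated ring carbon bearing the methyl group and a hydrogen, and both are stereocentres.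

Both barriers are electronic energies in the gas phase, counted from the minimum at the reactant end of the path, on geometries from B3LYP-D3(BJ)/def2-SVP. This step's barrier reads 54.0 kcal/mol at B3LYP-D3(BJ)/def2-SVP and 55.7 kcal/mol at ωB97M-V/def2-TZVP, a move by +1.7 kcal/mol. Eight of ten of the 388 steps of its class computed alike show a move between -0.1 kcal/mol and +2.5 kcal/mol, with a median of +1.2 kcal/mol: this step lies inside that span. The class's median move, +1.2 kcal/mol, is smaller than the allowance: on a next step of this class computed alike it is the allowance that counts: 1.3 kcal/mol around the barrier at B3LYP-D3(BJ)/def2-SVP with the median added, as in eight of ten or more of these steps. Left as it stands, this step's 54.0 kcal/mol at B3LYP-D3(BJ)/def2-SVP lies 1.7 kcal/mol from its barrier at ωB97M-V/def2-TZVP; the sum with the median, 55.2 kcal/mol, is 0.5 kcal/mol off, within the allowance. This step is itself among the 388 steps counted.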